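The bonds to be broken in `O=[C:4]1[C@H:9]2[C@@H](c3ccccn3)C[C@H:8]([CH:1]=[CH:7]2)[O:2]1>>O=[C:4]=[O:2].c1ccc([C@H]2C[CH:8]=[CH:1][CH:7]=[CH:9]2)nc1` are C9-C4 and C8-O2. The step drawn here, read from left to right, is a retro-Diels-Alder loss of carbon dioxide from the bicyclic adduct of a 2-pyrone and an alkene. The reactant, `O=[C:4]1[O:2][C@H:8]2[CH:1]=[CH:7][C@@H:9]1[C@@H](c1ccccn1)C2`, is a bicycle whose bridgehead carbons, C9 and C8, are linked by three two-atom bridges. One bridge is the lactone unit: C4 carries the carbonyl oxygen and is bonded to C9 on one side and to O2 on the other, and O2 is bonded to C8. Another bridge is the carbon-carbon double bond between C7 and C1, with C7 attached to C9 and C1 attached to C8. The third bridge is saturated: a methine carbon stands next to C9 and a methylene carbon next to C8. That methine carbon bears a pyridine ring, bound through the ring carbon adjacent to the nitrogen. Each bridgehead also bears one hydrogen. The lactone bridge departs as `O=[C:4]=[O:2]`. In this linear molecule O2-C4 rises to a double bond, and C4 now bears two doubly bonded oxygens. The rest of the bicycle becomes the six-membered carbocycle `[CH:1]1=[CH:8]C[C@H](c2ccccn2)[CH:9]=[CH:7]1`, a conjugated diene. In this ring C9-C7 rises to a double bond, C1-C8 rises to a double bond, and C7-C1 drops to a single bond. C9 and C8 are now alkene carbons, each with its one hydrogen. On geometries from B3LYP-D3(BJ)/def2-SVP throughout: electronic energies in the gas phase, with barriers from the reactant at its lowest located minimum. -0.6 kcal/mol: by so much this step's barrier moves from B3LYP/def2-SVP, 32.7 kcal/mol, to B3LYP-D3(BJ)/def2-SVP, 32.1 kcal/mol. Among the 244 steps of its class computed alike the median move is -0.3 kcal/mol; between -0.7 kcal/mol and +0.2 kcal/mol lie eight of ten: this step lies inside that span. A small median move, -0.3 kcal/mol: the allowance is what to mind; the barrier at B3LYP-D3(BJ)/def2-SVP of a next step computed alike is estimated by its barrier at B3LYP/def2-SVP with the class's median added, give or take 0.5 kcal/mol: the sum lay that near in eight of ten or more of the steps counted. If nothing is added, this step's barrier at B3LYP/def2-SVP is 0.6 kcal/mol off the one at B3LYP-D3(BJ)/def2-SVP; the class's median added gives a sum of 32.4 kcal/mol, 0.3 kcal/mol away: within the allowance. This step is one of the 244 steps counted. On the same geometries the more reliable ωB97M-V/def2-TZVP gives this step a barrier of 39.1 kcal/mol.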